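At the transition state of this alkyne and this azide, which new carbon-nitrogen bond is the shorter? I write the step down: `c1c(C(=O)NO)c(c([C:1]#[CH:6])s1)N(Cc1ccccc1)S(=O)(=O)c1ccc(OC)cc1.C1(CCCCC1)[N:2]=[N+:9]=[N-:4]>>c1cc(ccc1S(=O)(=O)N(c1c(C(NO)=O)csc1-[c:1]1[cH:6][n:2](C2CCCCC2)[n:9][n:4]1)Cc1ccccc1)OC`. As drawn, the step is a cycloaddition of an azide to a terminal alkyne that gives the 1,4-triazole.

I read the labels before anything else. C1 is the inner alkyne carbon, bonded to the thiophene ring of the substrate. C6 is the terminal alkyne carbon and carries the hydrogen. N2 is the azide nitrogen that carries the cyclohexyl ring. N9 is the central nitrogen. N4 is the terminal one.

Now the bonds. C6-N2 forms. C1-N4 forms. No drawn bond breaks outright. C6-C1 is a triple bond in the reactant. N2-N9 and N9-N4 are double bonds in the reactant. In the product these atoms all remain joined, inside the triazole ring.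

What stands near the reacting atoms? The thiophene carbon bonded to C1 is also bonded to the ring sulfur and to a ring carbon that bears a sulfonamide nitrogen. That nitrogen carries a benzyl group and a methoxyphenylsulfonyl group. The next ring carbon carries the hydroxamic acid group. On the azide side, I have only the cyclohexyl ring on N2.

I keep my questions open. Which new bond is the shorter? How much bonding do the new contacts carry? Which partner gives up charge? How high does the barrier lie? Where does the step end? Structures and energies are those of the neural network potential OrbMol v2. The potential mimics ωB97M-V with def2-TZVPD. Energies and geometries both include a correction from a small network trained on similar steps at the potential's target DFT level.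

I take the lengths now. C1-N4 in the transition state, 2.25 Å, is longer than C6-N2, 2.05 Å. Beside these I set C6-N2 at 1.34 Å at the path's product end and C1-N4 at 1.36 Å at the product end of the path.

Next comes bonding, and I need one note: GFN2-xTB gave both the charges and the Wiberg bond orders. How much bonding do the new contacts carry? I find a bond order of 0.30 for C6-N2 in the transition state and a bond order of 0.21 for C1-N4. And the bonds drawn as multiple bonds? I find a bond order of 2.50 for C6-C1, a bond order of 1.45 for N2-N9 and a bond order of 2.14 for N9-N4.

Which partner gives up charge? The cyclohexyl azide has given up electron density at the transition state.

Now the energy: gas-phase electronic energy is meant, counted from the isolated molecules. How high is the climb? This step has a 16.3 kcal/mol barrier. And where does the step end? The triazole product comes with a reaction energy of -85.2 kcal/mol between the separated, relaxed molecules of both sides. A single initial conformer underlies the barrier.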